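Question: which bonds change in the step `C[CH:6](C)[CH:2](C[C:1](O)=[O:3])[NH2:4]>>[H]/[N:4]=[CH:2]/C[C:1](O)([OH:3])[CH:6](C)C`, and what margin belongs on the barrier of a further step of the same kind?

The bonds change in a ring of six reacting atoms at the saddle point: C1, C6, C2, N4, H4 and O3. A carbon-carbon bond forms, a hydrogen-oxygen bond forms, a carbon-carbon bond breaks, a hydrogen-nitrogen bond breaks, a carbon-nitrogen single bond becomes a double bond and a carbon-oxygen double bond becomes a single bond: this pattern the step shares with the other members of its class, steps that start from one molecule, all from a public data set, all recomputed at one level. The class takes in which changing bonds share an atom and leaves out all else in a structure; in size the members go up to 10 non-hydrogen atoms.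

The reactant `C[CH:6](C)[CH:2]([NH2:4])C[C:1](=[O:3])O` is an open-chain amino acid. Its carboxyl carbon C1 bears a hydroxyl group, a double bond to O3 and a methylene group. That methylene group links C1 to C2, a carbon that bears one hydrogen, the amino nitrogen N4 and C6. C6 is the carbon of an isopropyl group that bears two methyl groups and one hydrogen. N4 bears two hydrogens, and one of them is H4. In the step, the C6-C2 bond breaks and the new C1-C6 bond forms. The N4-H4 bond breaks and the new O3-H4 bond forms. C2-N4 rises to a double bond and C1-O3 drops to a single bond. The product `[H]/[N:4]=[CH:2]/C[C:1](O)([OH:3])[CH:6](C)C` is new in two places: C1 now bears two hydroxyl groups and the isopropyl group, and C2 is the carbon of an imine whose N4 bears one hydrogen.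

The two barriers told here count from the minimum at the reactant end of the path; in this class one molecule passes through the saddle point; all at B3LYP-D3(BJ)/def2-SVP, geometries and harmonic frequencies too, as an ideal gas at 298.15 K and 1 atm. Three terms lead from the electronic barrier to the free energy of activation: zero-point energy, thermal enthalpy, and minus the temperature times the entropy, each as a change. In electronic energy the barrier is 76.0 kcal/mol, in free energy 73.0 kcal/mol: this step's correction comes to -3.0 kcal/mol. Counted over 53 of the class's steps, the correction has a median of -2.5 kcal/mol; the middle four fifths reach from -3.8 kcal/mol to -1.2 kcal/mol; the step told here lies inside that range. A margin of 1.3 kcal/mol around the electronic barrier less 2.5 kcal/mol took in at least four in five of these steps: keep it for a further step. Tried on this step: 76.0 kcal/mol with 2.5 kcal/mol taken off comes to 73.5 kcal/mol; the calculation gives 73.0 kcal/mol: 0.5 kcal/mol off, inside the margin.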